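`CO[C:1](=O)[C@@:9]1(C)[CH:8]=[CH:2][C:7](Br)=[CH:6]1`

C9 is a ring carbon with no hydrogen on it: it carries a methyl group and the ester carbon C1. Its ring neighbours are C8 and C6, each with one hydrogen. The ring has five carbons, with C2 next to C8 and C7 between C2 and C6, and the bromine sits on C7. The ester group and the methyl group share C9, and C8 stands one bond away from both.

The reaction as drawn is `CO[C:1](=O)[C@@:9]1(C)[CH:8]=[CH:2][C:7](Br)=[CH:6]1>>CO[C:1](=O)[C@@H:8]1[C:9](C)=[CH:6][C:7](Br)=[CH:2]1`.

Read from left to right, C1-C8 forms and C1-C9 breaks. C9-C6 rises to a double bond and C2-C7 rises to a double bond. C8-C2 drops to a single bond and C7-C6 drops to a single bond.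

The step drawn here, read from left to right, is a [1,5]-sigmatropic shift of an acyl group around a cyclopentadiene ring.

The forecaster reasoned that the empty pi orbital of the carbonyl carbon would accept electron density from the diene in a bridged geometry. The forecaster expected a barrier below that of a plain alkyl shift on that account. The forecaster judged that the bromine would have only a small effect. The forecaster reasoned that the product would be a more substituted and more stable diene with the methyl group on an alkene carbon. The product should therefore lie below the reactant.

Unless the sentence names something else, read every energy as electronic energy at ωB97M-V/def2-TZVP on geometries from B3LYP-D3(BJ)/def2-SVP in the gas phase and every barrier as measured from the reactant at its lowest located minimum.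

For this shift the calculation gives a barrier of 30.9 kcal/mol in electronic energy above the reactant at its lowest located minimum at ωB97M-V/def2-TZVP//B3LYP-D3(BJ)/def2-SVP in the gas phase.

The blind forecast of 25.0 kcal/mol for the barrier in electronic energy above the reactant at its lowest located minimum at ωB97M-V/def2-TZVP//B3LYP-D3(BJ)/def2-SVP in the gas phase was 5.9 kcal/mol too low.

From where is the barrier counted? The reactant's lowest minimum is one starting point, and the end of the path is another. That second zero gives a barrier of 30.7 kcal/mol in electronic energy above the minimum at the reactant end of the path at ωB97M-V/def2-TZVP//B3LYP-D3(BJ)/def2-SVP in the gas phase.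

Now the level of theory, with the geometries left alone. With the saddle point and the minima on both sides kept as optimised at B3LYP-D3(BJ)/def2-SVP, the barrier in electronic energy above the reactant at its lowest located minimum in the gas phase comes to 28.2 kcal/mol at B3LYP-D3(BJ)/def2-SVP, 28.5 kcal/mol at B3LYP-D3(BJ)/6-31G(d), 28.9 kcal/mol at M06-2X/6-31G(d), 29.4 kcal/mol at M06-2X/def2-TZVP and 30.9 kcal/mol at ωB97M-V/def2-TZVP.

Taking the levels one at a time, set against B3LYP-D3(BJ)/def2-SVP, B3LYP-D3(BJ)/6-31G(d)//B3LYP-D3(BJ)/def2-SVP moves the barrier, counted from the reactant at its lowest located minimum, by 0.3 kcal/mol: the two values count as about the same; both barriers are in electronic energy in the gas phase.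

Next, set against B3LYP-D3(BJ)/def2-SVP, M06-2X/6-31G(d)//B3LYP-D3(BJ)/def2-SVP moves the barrier, counted from the reactant at its lowest located minimum, by 0.7 kcal/mol: the two values count as about the same; both barriers are in electronic energy in the gas phase.

In the third comparison, set against B3LYP-D3(BJ)/def2-SVP, M06-2X/def2-TZVP//B3LYP-D3(BJ)/def2-SVP raises the barrier, counted from the reactant at its lowest located minimum, by 1.2 kcal/mol; both barriers are in electronic energy in the gas phase.

That leaves the place where the step leads.

The path ends with a reaction energy of -2.6 kcal/mol in electronic energy between the minima at the two ends of the path at ωB97M-V/def2-TZVP//B3LYP-D3(BJ)/def2-SVP in the gas phase.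

The same path has a reaction energy of -3.6 kcal/mol in electronic energy between the minima at the two ends of the path at B3LYP-D3(BJ)/def2-SVP in the gas phase.

The two species show a reaction energy of -3.3 kcal/mol in electronic energy between the reactant and the product, each at its lowest located minimum at ωB97M-V/def2-TZVP//B3LYP-D3(BJ)/def2-SVP in the gas phase.

The blind forecast of -4.0 kcal/mol for the reaction energy in electronic energy between the reactant and the product, each at its lowest located minimum at ωB97M-V/def2-TZVP//B3LYP-D3(BJ)/def2-SVP in the gas phase was 0.7 kcal/mol too low, which counts as a hit.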